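How high is the barrier when the central ring of this molecule folds? The answer starts from the drawing: `[CH2:10]1[N:9]([C:1](=[O:8])/C=C/c2coc3ccccc3c2=O)[CH2:6][CH2:3][N:2]([CH2:7]1)[C:5](/C=C/c1coc2c(c1=O)cccc2)=[O:4]`. Both energies and geometries were produced by a neural network potential, OrbMol v2. The atoms C7-C10-N9-C6-C3-N2 form a saturated ring, with nitrogen at N2 and N9 facing each other across it and the carbon pairs C6-C3 and C7-C10 between them. What happens here is a piperazine ring passing out of its chair. Each ring nitrogen bears a carbonyl group: N9 holds C1, with its oxygen O8, and N2 holds C5, with its oxygen O4. Beyond each carbonyl, a carbon-carbon double bond leads out to a benzopyranone unit, a benzene ring fused to an oxygen-containing ring that carries a ketone. These arms sit on the nitrogens, at opposite ends of the folding part, and the drawing leaves several matters open. What shape does the ring take at each end of the step? The ring sets out as a chair and ends as a boat-like form. Does the carbonyl group on N9 stay flat as the ring crosses the top of the path? The departure from flat about N9-C1 is about 0° at the saddle. Does the one on N2 stay flat as well? The twist about C5-N2 (zero when flat) is about 5° in the transition structure. What does the crossing cost? The zero is the starting minimum, with gas-phase electronic energy, where nothing else is named. The path from the chair passes through a saddle point 6.8 kcal/mol above the start in electronic energy. The path was traced from a single starting conformer. The step also carries 7.1 kcal/mol as the free energy of activation at 298 K (low modes after Grimme). The potential approximates ωB97M-V in def2-TZVPD. How far does the boat-like form lie above the chair? The second minimum sits 3.0 kcal/mol above the first in electronic energy. In free energy at 298 K the end lies at 3.0 kcal/mol against the start. The boat-like form then has 3.8 kcal/mol in electronic energy for the reverse step. The step stops before the other chair, which was left out.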